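`C=[C:6]([OH:3])[N:8](N)[C:5](N)=O`

Four atoms carry the whole change in this step: O3, C6, N8 and C5, which at the saddle point form a ring of four reacting atoms. In the reactant `C=[C:6]([OH:3])[N:8](N)[C:5](N)=O` the hydroxyl oxygen O3 sits on the vinylic carbon C6, C6 is bonded to N8, and N8 bears both an amino group and the carbonyl carbon C5 of a urea-type unit. The hydroxyl group is therefore three bonds away from the carbonyl carbon to which it is handed over. In the step, C5-O3 forms, while N8-C5 breaks and C6-O3 breaks. The N8-C6 bond, drawn single in the reactant, rises to a double bond. Two fragments leave the ring: `N[C:5](=O)[OH:3]`, which keeps the hydroxyl group on C5, and `C=[C:6]=[N:8]N`, in which C6 holds two cumulated double bonds. The full equation is `C=[C:6]([OH:3])[N:8](N)[C:5](N)=O>>N[C:5](=O)[OH:3].C=[C:6]=[N:8]N`.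

The case is of interest here for a narrow purpose. The saddle point and the minima on both sides of it were optimised at one level only, and every other level enters as a single point on those same structures. What is shown below is thus how the number attached to this one saddle point differs among four levels; which of them deserves trust is left open. For the conventions, the level is B3LYP-D3(BJ)/def2-SVP in the gas phase and the energies are given in electronic energy, unless something else is named; a barrier is counted from the minimum at the reactant end of the path.

Two questions can then be put. What does going from the level of the optimisation to each of the other three do to the barrier? And how high is the barrier at each of them?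

The shifts come before the barriers, beginning with the level that keeps the basis set of the optimisation. For that one, in electronic energy in the gas phase, the change from B3LYP-D3(BJ)/def2-SVP to B3LYP/def2-SVP//B3LYP-D3(BJ)/def2-SVP moves the barrier, counted from the minimum at the reactant end of the path, by 0.4 kcal/mol, which counts as about the same. The remaining two levels use another basis set as well as another density functional. For one of them, in electronic energy in the gas phase, the change from B3LYP-D3(BJ)/def2-SVP to M06-2X/def2-TZVP//B3LYP-D3(BJ)/def2-SVP raises the barrier, counted from the minimum at the reactant end of the path, by 2.2 kcal/mol. For the other, in electronic energy in the gas phase, the change from B3LYP-D3(BJ)/def2-SVP to ωB97M-V/def2-TZVP//B3LYP-D3(BJ)/def2-SVP lowers the barrier, counted from the minimum at the reactant end of the path, by 1.1 kcal/mol.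

With the shifts stated, the barriers themselves can be set side by side in the same order of levels. For the four-membered exchange around O3, C6, N8 and C5, the barrier in electronic energy above the minimum at the reactant end of the path in the gas phase, always with the saddle point and the minima on both sides as optimised at B3LYP-D3(BJ)/def2-SVP, comes to 75.3 kcal/mol at B3LYP-D3(BJ)/def2-SVP, 74.9 kcal/mol at B3LYP/def2-SVP, 77.5 kcal/mol at M06-2X/def2-TZVP and 74.2 kcal/mol at ωB97M-V/def2-TZVP.

The reaction energies are a separate matter, counted between the two end minima of the path. The level of the optimisation yields a reaction energy in electronic energy between the minima at the two ends of the path at B3LYP-D3(BJ)/def2-SVP in the gas phase that comes to 13.4 kcal/mol. Its counterpart in the same basis set has a reaction energy in electronic energy between the minima at the two ends of the path at B3LYP/def2-SVP//B3LYP-D3(BJ)/def2-SVP in the gas phase that comes to 11.5 kcal/mol. The third level in the series returns a reaction energy in electronic energy between the minima at the two ends of the path at M06-2X/def2-TZVP//B3LYP-D3(BJ)/def2-SVP in the gas phase that comes to 13.9 kcal/mol. The series closes with a reaction energy in electronic energy between the minima at the two ends of the path at ωB97M-V/def2-TZVP//B3LYP-D3(BJ)/def2-SVP in the gas phase that comes to 13.7 kcal/mol.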